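`Cc1ccc(/[CH:8]=[CH:2]/[CH2:5][O:4][C:7](C)=[NH:3])cc1`

Notes for later on one imidate step. C8 carries a para-methylphenyl ring and sits in a double bond to C2. C5 is a methylene group next to C2, and it holds O4. O4 leads on to C7, which carries a methyl group and a double bond to N3, and N3 bears one hydrogen.

The reaction as drawn: `Cc1ccc(/[CH:8]=[CH:2]/[CH2:5][O:4][C:7](C)=[NH:3])cc1>>Cc1ccc([C@@H:8]([NH:3][C:7](C)=[O:4])[CH:2]=[CH2:5])cc1`.

Reading across, N3-C8 forms and O4-C5 breaks. C7-O4 rises to a double bond and N3-C7 drops to a single bond. C5-C2 rises to a double bond and C2-C8 drops to a single bond. On the right, C8 carries N3, the ring and one hydrogen, and C5 is a methylene end.

The step drawn here, read from left to right, is a [3,3]-sigmatropic rearrangement of an allylic imidate to an amide (the Overman type).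

From the structures one would expect a strong driving force, since a carbon-nitrogen double bond would be traded for a stronger carbon-oxygen double bond. The forecaster reasoned that this pull should bring the transition state toward the reactant side, and it expected an early transition state. The forecaster judged O4-C5 to be the weaker bond, and it thought that growing carbonyl character at C7 would assist its cleavage. The forecaster reasoned that the ring on C8 should stabilize positive character developing at that carbon. It concluded that O4-C5 would change ahead of N3-C8. Even so, the forecaster expected a single concerted stage with one transition state and no intermediate. For the height, the forecaster thought the ring on C8 should raise the barrier slightly through lost conjugation in the alkene, and it argued that the strong pull should keep the barrier accessible.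

Conventions for these notes. Unless something else is named, barriers are counted from the minimum at the reactant end of the path and given in electronic energy, in the gas phase, at B3LYP-D3(BJ)/def2-SVP. The charges are IAO charges and the bond orders are of Wiberg's kind, in the IAO basis.

The reacting atoms form a ring of six atoms at the transition state, a chair.

Look at N3-C8 and O4-C5: the point at 23% of the stretch of the path in which the bonds change has an electronic energy at B3LYP-D3(BJ)/def2-SVP in the gas phase of 32.3 kcal/mol above the minimum at the reactant end of the path, with 2.35 Å for N3-C8 (bond order 0.12), 1.78 Å for O4-C5 (0.63).

Where does the transition state lie? The transition state comes at 43% of the stretch of the path in which the bonds change. The blind forecast that the transition state would be early does not hold: early or late is judged here by the bond orders: on average the two forming and breaking bonds have come 47% of their way at the transition state (early under 40%, late over 60%), which makes it central; the place on the way, in per cent of the stretch, is a second measure.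

How high is the saddle point? The climb comes out as a 41.1 kcal/mol barrier at ωB97M-V/def2-TZVP//B3LYP-D3(BJ)/def2-SVP in the gas phase, in electronic energy, above the minimum at the reactant end of the path. Next to it stands a 36.8 kcal/mol barrier at B3LYP-D3(BJ)/def2-SVP in the gas phase, in electronic energy, above the minimum at the reactant end of the path. The blind forecast of 27.0 kcal/mol for the barrier in electronic energy above the minimum at the reactant end of the path at B3LYP-D3(BJ)/def2-SVP in the gas phase was 9.8 kcal/mol too low.

Now the two drawn bonds by themselves. O4-C5 has made half of its change by 36% of the stretch of the path in which the bonds change. N3-C8 has made half of its change by 57% of that stretch. The blind forecast that O4-C5 would change before N3-C8 along the path has the numbers leaning in its favor: they put O4-C5 ahead, though not by enough on every measure for a firm call. The forecast that the path would run in one stage holds: along the path the bonds change in one stage.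

Once more N3-C8 and O4-C5: the point at 74% of the stretch of the path in which the bonds change has an electronic energy at B3LYP-D3(BJ)/def2-SVP in the gas phase of 27.9 kcal/mol above the minimum at the reactant end of the path, with 1.87 Å for N3-C8 (bond order 0.67), 2.27 Å for O4-C5 (0.10).

The point at 74% of that stretch is not the path's end: its energy stands 39.8 kcal/mol above the minimum at the product end of the path. The step has a -11.9 kcal/mol reaction energy at B3LYP-D3(BJ)/def2-SVP in the gas phase, in electronic energy, between the minima at the two ends of the path.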